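We begin with what the forecaster could see: the drawn structures, the bonds that change, the level and the medium. It could see no number from the calculation, and it could look at no computed transition state.

Let us put the step on the board: `C[CH2:6][OH:8].Fc1cccc([C:3](C(F)(F)F)=[O:2])c1>>C[CH:6]=[O:8].Fc1cccc([C@H:3](C(F)(F)F)[OH:2])c1`. As drawn, from left to right, this step is an uncatalysed transfer of two hydrogens from an alcohol to a carbonyl group. Partner A is `C[CH2:6][OH:8]`, which bears H6, C6, O8 and H8, and partner B is `[O:2]=[C:3](c1cccc(F)c1)C(F)(F)F`, which bears O2 and C3.

Now we read the drawing slowly. On the left, C6 carries H6 and O8, and O8 carries H8. In partner B, C3 is double-bonded to O2, and it also carries a trifluoromethyl group and a benzene ring with one fluorine on it. Comparing the two sides of the arrow, we see H6 pass from C6 to C3 and H8 pass from O8 to O2. H6-C6 breaks, O8-H8 breaks, H6-C3 forms and H8-O2 forms. C6-O8 rises to a double bond, and C3-O2 drops to a single bond.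

Here is how the forecaster went on from this drawing. The forecaster reasoned that the trifluoromethyl group should make C3 very electrophilic, and that the fluorine on the ring should add a little more pull. It expected this to bring the barrier below that of an ordinary aryl ketone. The forecaster judged partner A a weak hydride donor, with only one methyl group to help C6. With no acid or metal at the carbonyl, the climb should stay hard. Those opposing effects were expected to meet in one figure for the electronic barrier.

The forecaster expected a downhill step, and that should place the transition state somewhat before the midpoint for the motion of H6. It expected H6 to remain on C6 at a moderately stretched distance. H8 was expected to be well on its way to O2 by then. Both motions together should make a central transition state, the forecaster concluded.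

Now the calculation. The level is PBE0-D3(BJ)/def2-TZVP//B3LYP-D3(BJ)/def2-SVP in the gas phase, the energies are given in electronic energy and a barrier is counted from the separated molecules, unless something else is named. The path runs in one stage.

How high is the climb? The first figure on our board is a 17.1 kcal/mol barrier in electronic energy above the separated molecules at B3LYP-D3(BJ)/def2-SVP in the gas phase. Beside it we write a 20.0 kcal/mol barrier in electronic energy above the separated molecules at PBE0-D3(BJ)/def2-TZVP//B3LYP-D3(BJ)/def2-SVP in the gas phase. The blind forecast of 32.0 kcal/mol for the barrier in electronic energy above the separated molecules at PBE0-D3(BJ)/def2-TZVP//B3LYP-D3(BJ)/def2-SVP in the gas phase proved 12.0 kcal/mol too high. Next on the board goes a reaction energy of -3.2 kcal/mol in electronic energy between the separate, relaxed molecules of the two sides at PBE0-D3(BJ)/def2-TZVP//B3LYP-D3(BJ)/def2-SVP in the gas phase.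

Let us take the saddle point apart into its two partners. Partner A asks for 44.0 kcal/mol of electronic energy to distort partner A into its transition-state shape at B3LYP-D3(BJ)/def2-SVP in the gas phase. Partner B asks for 15.6 kcal/mol of electronic energy to distort partner B into its transition-state shape at B3LYP-D3(BJ)/def2-SVP in the gas phase. Set against these stands an electronic interaction energy of -42.4 kcal/mol between the two distorted partners at the transition state at B3LYP-D3(BJ)/def2-SVP in the gas phase.

Now we look at the hydrogens themselves, beginning with H8. On O8 we have an O8-H8 distance of 0.97 Å at the reactant end of the path, and then an O8-H8 distance of 1.16 Å at the transition state. Its new partner O2 comes in with an H8-O2 distance of 1.23 Å. The forecast of 1.18 Å for H8-O2 proved 0.05 Å too short, which counts as a hit. Where the path ends, the former H8 sits on O2 with an H8-O2 distance of 0.98 Å at the product end of the path.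

H6 is the other hydrogen to follow across the board. On C6 we have an H6-C6 distance of 1.11 Å at the reactant end of the path, and then an H6-C6 distance of 1.36 Å at the transition state. The forecast of 1.35 Å for H6-C6 proved 0.01 Å too short, which counts as a hit. Over on C3 we read an H6-C3 distance of 1.34 Å, and then an H6-C3 distance of 1.11 Å at the product end of the path.

Lengths are one measure, and we want a second one. For the bonds themselves, by bond order is meant the Wiberg bond order in the IAO basis, by charge the IAO charge, at B3LYP-D3(BJ)/def2-SVP. The two bonds that break show an H6-C6 bond order of 0.44 at the transition state and an O8-H8 bond order of 0.47. The two that form show an H6-C3 bond order of 0.47 and an H8-O2 bond order of 0.40. The two carbon-oxygen bonds stand at a C6-O8 bond order of 1.30 and a C3-O2 bond order of 1.30.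

Between the partners, partner A has given up 0.28 e of charge at the transition state, and partner B has taken up 0.28 e of charge at the transition state.

How far has each bond come? H6-C3 has made 51% of its change in bond order at the transition state, and H6-C6 has made 53% of its change in bond order. For H6, H6-C6 and H6-C3 are about equally far along at the transition state. H8-O2 has made 47% of its change in bond order at the transition state, and O8-H8 has made 47% of its change in bond order. For H8, H8-O2 and O8-H8 are about equally far along at the transition state. The four forming and breaking bonds have made 49% of their change in bond order on average at the transition state, and the calculation adds a synchronicity of 0.97 at the transition state. The blind forecast that the transition state would be central holds: this is a central transition state.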